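In `[CH:2]#[N+:8][CH2-:1]` N8 carries a formal positive charge and stands between two carbons: C2, which bears one hydrogen and is triply bonded to N8, and C1, a methylene end with a formal negative charge. In `COc1cccc([C:9]#[CH:4])c1` the triple bond joins C4, which bears one hydrogen, to C9, which bears a phenyl ring with a methoxy group meta to the alkyne. C1 and C2 are the ends of the one molecule, C4 and C9 those of the other, and they can pair in two ways. Path 1, `[CH:2]#[N+:8][CH2-:1].COc1cccc([C:9]#[CH:4])c1>>COc1cccc([C:9]2=[CH:4][CH:2]=[N:8][CH2:1]2)c1`, forms C2-C4 and C1-C9 and places C9 next to the methylene carbon. Path 2, `[CH:2]#[N+:8][CH2-:1].COc1cccc([C:9]#[CH:4])c1>>COc1cccc([C:9]2=[CH:4][CH2:1][N:8]=[CH:2]2)c1`, forms C2-C9 and C1-C4 and places C9 next to C2. Either product holds a five-membered ring with one nitrogen atom.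

From these structures the forecaster reasoned that the molecule with N8 would act as a nucleophile toward the alkyne. It thought that C4 would be the more electrophilic and more exposed alkyne carbon. The forecaster expected that C2 would bond to C4 and that C1 would then close onto C9, where the aryl ring should stabilise the charge through conjugation. The forecaster argued that path 2 would lose this stabilisation at the aryl carbon. It also thought that path 2 would force the aryl-bearing alkyne end against the end of the dipole that approaches most closely. The forecaster judged that the meta methoxy group would leave this ordering in place. The forecaster expected that path 1 would have the lower barrier.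

Energies are given in electronic energy at ωB97M-V/def2-TZVP//B3LYP-D3(BJ)/def2-SVP in the gas phase, unless something else is named, and a barrier is counted from the separated molecules. On the barriers, the blind forecast that path 1 would have the lower barrier does not hold: the barrier in electronic energy above the separated molecules at ωB97M-V/def2-TZVP//B3LYP-D3(BJ)/def2-SVP in the gas phase on path 2, 9.4 kcal/mol, and that on path 1, 8.8 kcal/mol, are about the same.

The geometry of the two saddle points comes next. The bond orders are of Wiberg's kind, in the IAO basis and the charges are IAO charges, at B3LYP-D3(BJ)/def2-SVP. In the optimised structure of path 1, C4 bonds to C2, and C2-C4 at the transition state of path 1, 2.34 Å, is shorter than C1-C9, 2.55 Å. In that of path 2, C4 bonds to C1, and C1-C4 at the transition state of path 2, 2.39 Å, is shorter than C2-C9, 2.52 Å. As for the position of these saddle points along the paths, the transition state is early in both paths.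

Put as a gap, the barrier in electronic energy above the separated molecules at ωB97M-V/def2-TZVP//B3LYP-D3(BJ)/def2-SVP in the gas phase of path 1 and that of path 2 lie 0.6 kcal/mol apart, which counts as about the same. Path 1 and path 2 lie too close to name a winner.

The ends of the molecule with N8 can be compared across the paths: the two paths are about the same in the charge on C2 and the charge on C1, all at the transition state. The alkyne carbons come next. Path 1 shows C4 with a charge of -0.21 e at the transition state of path 1 and C9 with a charge of -0.07 e. Path 2 shows C4 with a charge of -0.25 e at the transition state of path 2 and C9 with a charge of -0.04 e.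

Each path ends in its own ring, and the reaction energy in electronic energy between the separate, relaxed molecules of the two sides at ωB97M-V/def2-TZVP//B3LYP-D3(BJ)/def2-SVP in the gas phase on path 2, -94.8 kcal/mol, is higher than that on path 1, -95.9 kcal/mol. Finally, the barrier in electronic energy above the separated molecules at B3LYP-D3(BJ)/def2-SVP in the gas phase on path 2, 7.3 kcal/mol, is higher than that on path 1, 6.1 kcal/mol.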